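`C[C:6]([CH3:1])=[C:7](C)[CH-:8][N+:10]#[C:4]c1cccc(F)c1>>C[C:6](=[CH2:1])/[C:7](C)=[CH:8]\[N:10]=[CH:4]\c1cccc(F)c1`

`C[C:6]([CH3:1])=[C:7](C)[CH-:8][N+:10]#[C:4]C#N>>C[C:6](=[CH2:1])/[C:7](C)=[CH:8]\[N:10]=[CH:4]\C#N`

As drawn, from left to right, either reaction is a [1,6] shift of hydrogen from a methyl group, cis to the dipole on the far carbon of the vinyl group, to the nitrile carbon of a C-vinyl nitrile ylide, giving a 2-azatriene.

Single change between the two structures: the group on C4. The 3-fluorophenyl member has an aryl ring there, joined through one ring carbon, with fluorine meta to the point of attachment. The cyano member has a cyano group there, joined through its carbon. The rest of the drawing is identical.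

Reading each reactant along the chain: C4 is the nitrile carbon, triple-bonded to N10, which carries the formal plus charge. C8, bonded to N10, has one hydrogen and carries the formal minus charge. C8 is bonded to C7, which bears a methyl group and is double-bonded to C6. C6 bears two methyl groups, and one of these is C1, the carbon holding H1.

Same bond changes in both members: H1-C4 forms and H1-C1 breaks. C1-C6 rises to a double bond, C7-C8 rises to a double bond, and C6-C7 drops to a single bond.

Position of the changed group: directly on C4, the atom that receives H1. It is bonded to a reacting atom, and it is the only thing that differs there.

Products: neutral, with no formal charges. C1 is now a terminal methylene on C6, C7 and C8 are double-bonded, and N10 is double-bonded to C4. C4 carries the former H1 and the group of its member.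

No structure is optimised anew in the solvent model: the geometries are the gas-phase ones; a gap is called only where it is larger than 1.0 kcal/mol; either member's barrier starts from the reactant at its lowest located minimum; the numbers compared are electronic energies at B3LYP-D3(BJ)/def2-SVP.

In the gas phase the calculation gives 11.3 kcal/mol for the 3-fluorophenyl member and 13.9 kcal/mol for the cyano member: the 3-fluorophenyl member has the lower barrier, by 2.6 kcal/mol.

The 3-fluorophenyl member's barrier stands at 12.6 kcal/mol and the cyano member's at 15.4 kcal/mol in a conductor-like polarizable continuum model of acetonitrile; between the two lies a gap of 2.8 kcal/mol, the 3-fluorophenyl member being the lower.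

The 3-fluorophenyl member's barrier moves by +1.3 kcal/mol from the gas phase to the conductor-like model of acetonitrile, the cyano member's by +1.5 kcal/mol; the gap, the cyano member's barrier less the 3-fluorophenyl member's, goes from +2.6 kcal/mol to +2.8 kcal/mol: a move of 0.2 kcal/mol.

Among 123 counted pairs that 113 reactions of the class form, by size, the median move is 1.1 kcal/mol for a barrier and 0.2 kcal/mol for a gap, and eight gaps of ten move by 0.6 kcal/mol or less; 40 of the pairs have a gap that is called in the gas phase: in the conductor-like model of acetonitrile the order is kept in 33 of these, turned round in none and too close to call in 7; the class's count takes in this pair too.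

When a further pair of the class is taken up, the estimate of the gap in the conductor-like model of acetonitrile is the gap in the gas phase, to within 0.6 kcal/mol in eight cases of ten; a single barrier is another matter: its median move, 1.1 kcal/mol, is at least twice the gap's, 0.2 kcal/mol; these numbers are on the change of medium alone, not on how true the continuum model is.

Here the gap moves by 0.2 kcal/mol, which is within the allowance of 0.6 kcal/mol; the order of the two holds, with the 3-fluorophenyl member the lower in the gas phase as in the conductor-like model of acetonitrile.

How often such an estimate holds was counted on some computed cases of the class; for further cases it may hold less often.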